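I start with what is drawn. The diene `[CH2:7]=[CH:5][CH:1]=[CH2:2]` carries nothing but hydrogen on its four carbons, C7, C5, C1 and C2. The aldehyde `CC(C)[CH:4]=[O:3]` has an isopropyl group on C4, and O3 is the carbonyl oxygen. C7-C4 forms and C2-O3 forms, so a ring closes. C5-C1 rises to a double bond. C7-C5 drops to a single bond, C1-C2 drops to a single bond, and C4-O3 drops to a single bond. The product `CC(C)[C@H:4]1[CH2:7][CH:5]=[CH:1][CH2:2][O:3]1` keeps the isopropyl group on C4, next to the ring oxygen. At the transition state the reacting atoms form a ring of six atoms, and its shape is endo.

How high is the climb? The forecaster reasoned that neither partner carries an activating group. It reasoned that the isopropyl group is weakly donating and should make the carbonyl a poorer electrophile. The barrier should therefore be high for a purely thermal reaction. For the reaction energy, the forecaster argued that two pi bonds are traded for two sigma bonds. It thought that giving up a strong carbonyl pi bond would take away some of the energy released.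

Now I need a convention: what follows is electronic energy at ωB97M-V/def2-TZVP on geometries from B3LYP-D3(BJ)/def2-SVP in the gas phase wherever nothing else is named, with each barrier counted from the separated molecules. For this saddle point I get a barrier in electronic energy above the separated molecules at ωB97M-V/def2-TZVP//B3LYP-D3(BJ)/def2-SVP in the gas phase that comes to 26.6 kcal/mol. On the height of the climb: the blind forecast of 29.0 kcal/mol for the barrier in electronic energy above the separated molecules at ωB97M-V/def2-TZVP//B3LYP-D3(BJ)/def2-SVP in the gas phase came out 2.4 kcal/mol too high. The products side comes next, with a reaction energy of -26.7 kcal/mol in electronic energy between the separate, relaxed molecules of the two sides at ωB97M-V/def2-TZVP//B3LYP-D3(BJ)/def2-SVP in the gas phase. The blind forecast of -24.0 kcal/mol for the reaction energy in electronic energy between the separate, relaxed molecules of the two sides at ωB97M-V/def2-TZVP//B3LYP-D3(BJ)/def2-SVP in the gas phase came out 2.7 kcal/mol too high.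

From where do I count? The two partners can form a complex, and from that zero I find a barrier in electronic energy above the complex of the two partners at ωB97M-V/def2-TZVP//B3LYP-D3(BJ)/def2-SVP in the gas phase that comes to 27.7 kcal/mol. At the geometry's own level, counted from the complex of the two partners the barrier in electronic energy at B3LYP-D3(BJ)/def2-SVP in the gas phase is 2.3 kcal/mol higher than counted from the separated molecules. Keep basis-set superposition in mind: with a double-zeta basis, partners that sit close use each other's basis functions, so the complex and the saddle point both come out a few kcal/mol too low relative to the separated molecules.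

Then I keep the geometries and change the level. Side by side, with the saddle point and the minima on both sides kept as optimised at B3LYP-D3(BJ)/def2-SVP, the barrier in electronic energy above the separated molecules in the gas phase comes to 21.7 kcal/mol at B3LYP-D3(BJ)/def2-SVP, 22.7 kcal/mol at M06-2X/6-31G(d), 26.2 kcal/mol at M06-2X/def2-TZVP and 26.6 kcal/mol at ωB97M-V/def2-TZVP. I take the shifts one at a time. The first: in electronic energy in the gas phase, the change from B3LYP-D3(BJ)/def2-SVP to M06-2X/6-31G(d)//B3LYP-D3(BJ)/def2-SVP moves the barrier, counted from the separated molecules, by 1.0 kcal/mol, which counts as about the same. The second: in electronic energy in the gas phase, the change from B3LYP-D3(BJ)/def2-SVP to M06-2X/def2-TZVP//B3LYP-D3(BJ)/def2-SVP raises the barrier, counted from the separated molecules, by 4.5 kcal/mol.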